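In `O=Cc1cc[n:3][c:5]([N:2]=[N+:7]=[N-:9])c1>>O=Cc1cc[n:3]2[n:9][n:7][n:2][c:5]2c1` an azide group sits on C5 of a pyridine ring, right next to the ring nitrogen N3. The step drawn here, read from left to right, is an azide-tetrazole ring closure. C5 is bonded to N3 within the ring and carries the chain N2, N7, N9, with N2 on the ring carbon and N9 as the free end. As drawn, N7 bears a formal plus charge and N9 a formal minus charge. N3 has its two ring neighbours and no substituent. The other ring neighbour of C5 is a CH, and the carbon beyond that CH carries the aldehyde group. One new bond forms, N3-N9, between the ring nitrogen and the free end of the chain. That closes a five-membered ring of N3, N9, N7, N2 and C5, four nitrogens and one carbon, which shares the bond between N3 and C5 with the six-membered ring. The product carries no formal charges. C5-N2 gains double-bond character. N2-N7 and N7-N9 are drawn double in the azide and as ring bonds in the product. Every barrier here is an electronic energy at B3LYP-D3(BJ)/def2-SVP; each barrier stands above the reactant at its lowest located minimum; the structures are the gas-phase ones throughout, and a solvent model is laid on them in single-point calculations. The barrier of this step is 20.7 kcal/mol in the gas phase, 20.1 kcal/mol in a conductor-like polarizable continuum model of toluene: the change of medium shifts the barrier by -0.6 kcal/mol. Looking at all 414 counted steps of this class, the same change of medium shifts the barrier by -0.6 kcal/mol in the median, and by -0.9 kcal/mol to -0.2 kcal/mol in eight of ten; this step, itself counted, lies within that span. As for a further step of this class, its barrier in the gas phase less 0.6 kcal/mol stands for the one in the conductor-like model of toluene, in most cases within 0.4 kcal/mol (so far does the span reach from its median); that margin is on the change of medium alone; at 0.4 kcal/mol the margin is over half of the median's 0.6 kcal/mol: the rule says which way the barrier shifts rather than how far. For the step at hand, 20.7 kcal/mol less 0.6 kcal/mol gives 20.1 kcal/mol, the very value computed in the conductor-like model of toluene, to the tenth; the barrier in the gas phase, left as it is, lies 0.6 kcal/mol from the value computed in the conductor-like model of toluene.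

How often such an estimate holds was counted on some computed cases of the class; for further cases it may hold less often.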